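Start with what the forecaster could see, and what it could not. It had the two structures, the bonds that change, the level and the medium in front of it; it had no computed energy, no length and no charge. What do you see when you look at the drawing yourself? Partner A is `C[NH:3][CH:7]=O`, which bears N3 and C7, and partner B is `C/[CH:8]=[CH:2]/O`, which bears C2 and C8. C7 is the carbonyl carbon of partner A and is bonded to N3, C2 bears the hydroxyl group of partner B, and C8 bears its methyl group. Which bonds change? C7-C2 forms, N3-C8 forms and N3-C7 breaks, while C2-C8 drops to a single bond. The reacting atoms form a ring of four atoms at the transition state.

How would somebody reason from this much alone? The forecaster reasoned that adding N3-C7 across the double bond through a four-membered cycle should be orbitally disfavoured. It expected C2 to attack the electrophilic C7, and it thought that this pairing should lower the barrier somewhat, mistaking it for a polar match when the hydroxyl group in fact makes C8, not C2, the nucleophilic carbon. The forecaster thought that breaking N3-C7 would cost the amide group its stabilisation. N3 would then have to reach C8, which the forecaster judged to be the less electrophilic end of the double bond. From these costs the forecaster inferred a figure for the barrier. It expected the forming N3-C8 to be still long and the breaking N3-C7 to be clearly stretched. The forecaster concluded that the transition state would be central, with bond making and bond breaking comparably advanced.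

Turn now to the calculation, where the level is M06-2X/def2-TZVP//B3LYP-D3(BJ)/def2-SVP in the gas phase and the energies are given in electronic energy, unless something else is named; a barrier is counted from the separated molecules. How high is the climb? On the geometries optimised at B3LYP-D3(BJ)/def2-SVP, the saddle point's and those of the minima on both sides, the barrier in electronic energy above the separated molecules in the gas phase comes to 48.3 kcal/mol at B3LYP-D3(BJ)/def2-SVP, 51.3 kcal/mol at ωB97M-V/def2-TZVP and 52.4 kcal/mol at M06-2X/def2-TZVP. The blind forecast of 55.0 kcal/mol for the barrier in electronic energy above the separated molecules at M06-2X/def2-TZVP//B3LYP-D3(BJ)/def2-SVP in the gas phase lies 2.6 kcal/mol over the calculated value.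

What does the climb ask of each partner? The electronic distortion energy of partner A at B3LYP-D3(BJ)/def2-SVP in the gas phase, 34.8 kcal/mol, is larger than that of partner B, 17.7 kcal/mol. Next comes an electronic interaction energy of -4.2 kcal/mol between the two distorted partners at the transition state at B3LYP-D3(BJ)/def2-SVP in the gas phase.

Now the geometry, and you can begin with the bond that forms on N3. The product structure has N3-C8 at 1.46 Å at the product end of the path, and the saddle point has N3-C8 at 2.12 Å at the transition state. The forecast of 2.10 Å for N3-C8 is 0.02 Å shorter than the calculated value and counts as a hit.

And the bond that breaks? The path starts with N3-C7 at 1.35 Å at the reactant end of the path and passes through N3-C7 at 1.54 Å at the transition state. The forecast of 1.90 Å for N3-C7 is 0.36 Å longer than the calculated value.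

That leaves the new bond on C7, for which the optimised saddle point has C7-C2 at 1.81 Å.

How far has each bond come? Fix the terms for that question before you read on: charges are IAO charges and bond orders are Wiberg bond orders in the IAO basis, at B3LYP-D3(BJ)/def2-SVP. The saddle point carries a C7-C2 bond order of 0.56 at the transition state, an N3-C8 bond order of 0.33 and an N3-C7 bond order of 0.84. In terms of progress, C7-C2 has made 59% of its change in bond order. For the bond forming on N3, N3-C8 has made 33% of its change in bond order. For the bond breaking on N3, N3-C7 has made 36% of its change in bond order. On average the three forming and breaking bonds stand at 43% of their change in bond order. The calculation also assigns a synchronicity of 0.81 at the transition state, and the path runs in one stage.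

Where on the path does the saddle point stand? The blind forecast that the transition state would be central holds: the transition state is central.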